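The bonds to be made and broken are named by the atom labels of the reaction `NC(=O)[CH:10]=[CH2:1].Fc1c(F)c(F)c([C:3](=[O:5])[O:4][OH:6])c(F)c1F>>NC(=O)[C@H:10]1[CH2:1][O:6]1.Fc1c(F)c(F)c([C:3]([OH:5])=[O:4])c(F)c1F`. As drawn, from left to right, this step is an epoxidation of an alkene by a peracid (the Prilezhaev reaction). The alkene partner is `[CH2:1]=[CH:10]C(N)=O`, a primary amide whose carbonyl carbon carries a vinyl group. In that vinyl group, C10 holds the amide carbonyl carbon and one hydrogen, and C1 is a methylene end with two hydrogens. The oxidant is `[O:5]=[C:3]([O:4][OH:6])c1c(F)c(F)c(F)c(F)c1F`, a peroxy acid built on a six-membered aromatic ring. That ring bears five fluorine atoms, and its remaining position holds the carbon C3. C3 is double-bonded to O5 and single-bonded to O4; O4 is joined to O6, and O6 carries H6. Three bonds form in this step and two break. O6 is the oxygen handed over to the alkene: O6-O4 breaks, O6-H6 breaks, and both C1-O6 and C10-O6 form. H6 ends up on the carbonyl oxygen of the acid, where the new bond H6-O5 forms. Three further bonds change their order. C1-C10, the double bond of the alkene, drops to a single bond. C3-O5 drops to a single bond, and O4-C3 rises to a double bond, so the two oxygens on C3 exchange their roles. The amide nitrogen, the amide carbonyl group and the five carbon-fluorine bonds appear in none of these changes. New in the first product, `NC(=O)[C@H:10]1[CH2:1][O:6]1`, is a three-membered ring of C1, C10 and O6, and C10 is now a stereocentre, drawn in one configuration. The second product, `[O:4]=[C:3]([OH:5])c1c(F)c(F)c(F)c(F)c1F`, is a carboxylic acid in which O5 bears the former H6 and O4 is the carbonyl oxygen. In this class two molecules meet at the saddle point; level, geometries and harmonic frequencies: B3LYP-D3(BJ)/def2-SVP; ideal gases, 298.15 K, 1 atm each; barriers count from the separated molecules. Added here are the changes in zero-point energy and thermal enthalpy and the entropy term, which is minus the temperature times the change in entropy. 11.3 kcal/mol in electronic energy, 22.6 kcal/mol in free energy: a correction of +11.3 kcal/mol. Two molecules become one unit at the saddle point, so free motion turns into vibration: the entropy term alone comes to +11.4 kcal/mol. Four in five of 177 counted reactions of the class show a correction from +10.2 kcal/mol to +11.8 kcal/mol, median +10.8 kcal/mol; here it lies inside that range. Adding 10.8 kcal/mol to the electronic barrier of each of these reactions gave the one in free energy to within 1.0 kcal/mol in at least four cases in five: the margin to keep. This reaction's own sum, 22.1 kcal/mol, misses the computed 22.6 kcal/mol by 0.5 kcal/mol: inside the margin.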